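The bonds to make and break are named by the atom labels of the reaction as drawn: `C1C[C:6]([CH:4]=[CH2:1])=[CH:9]C1.c1coc([CH:3]=[S:7])n1>>c1coc([C@@H:3]2[CH2:1][CH:4]=[C:6]3CCC[C@H:9]3[S:7]2)n1`. The step drawn here, read from left to right, is a hetero-Diels-Alder reaction of a diene with a thiocarbonyl compound.

Which bonds are new on the product side? C1-C3 forms, and C9-S7 forms.

Which drawn double bonds are gone? C3-S7 drops to a single bond, C1-C4 drops to a single bond, and C6-C9 drops to a single bond. C4-C6 rises to a double bond.

What are the two molecules on the left? `[CH2:1]=[CH:4][C:6]1=[CH:9]CCC1` is a cyclopentene ring with a vinyl group on one of its alkene carbons. That carbon is C6, the inner vinyl carbon is C4, the terminal methylene is C1, and the ring partner of C6 is C9. `[S:7]=[CH:3]c1ncco1` is an oxazole ring whose carbon between oxygen and nitrogen carries C3, and C3 bears one hydrogen besides S7.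

What stands on the right? `[CH:4]1=[C:6]2CCC[C@H:9]2[S:7][C@H:3](c2ncco2)[CH2:1]1` has a six-membered ring of C1, C3, S7, C9, C6 and C4, fused at C6 and C9 to the five-membered carbon ring.

What sits at the reacting atoms? C3 carries the oxazole ring, one hydrogen, S7 and C1. C9 carries one hydrogen, S7, C6 and a ring methylene. C1 is a methylene between C3 and C4. C3 and C9 are stereocentres as drawn.

The energies are electronic, in the gas phase; reaction energies are differences between the separate, relaxed molecules of the two sides; one set of geometries, optimised at B3LYP-D3(BJ)/def2-SVP, serves both levels. From B3LYP-D3(BJ)/def2-SVP to B3LYP-D3(BJ)/def2-TZVP this step's reaction energy goes from -37.5 kcal/mol to -31.9 kcal/mol, a shift of +5.6 kcal/mol. In this class, with 160 steps counted, the shift has its median at +5.4 kcal/mol; +4.4 kcal/mol to +6.3 kcal/mol holds eight of ten; among those counted, this step lies inside that span. For a further step of this class, the estimate of the reaction energy at B3LYP-D3(BJ)/def2-TZVP is the value at B3LYP-D3(BJ)/def2-SVP plus 5.4 kcal/mol, give or take 1.0 kcal/mol (how far that span reaches from its median); such a margin covers the move from one level to the other and says nothing of the error left at the second. Worked on this step, -37.5 kcal/mol plus 5.4 kcal/mol makes -32.1 kcal/mol; at B3LYP-D3(BJ)/def2-TZVP the calculation gives -31.9 kcal/mol; the difference, 0.2 kcal/mol, is inside the margin; the rule aside, 5.6 kcal/mol separates the value at B3LYP-D3(BJ)/def2-SVP from the value at B3LYP-D3(BJ)/def2-TZVP. For steps of this kind the more reliable ωB97M-V/def2-TZVP puts the reaction energy about 9 kcal/mol lower than B3LYP-D3(BJ)/def2-TZVP does, which would make it about -41 kcal/mol for this step.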